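`OC[C@@H](O)[C@H](O)c1c[n:6]c2c(n(c(OC)nc2n1)C)=O.C[CH2:2][Br:1]`

Two bonds change, N6-C2 and C2-Br1, and here is the step that holds them: `OC[C@@H](O)[C@H](O)c1c[n:6]c2c(n(c(OC)nc2n1)C)=O.C[CH2:2][Br:1]>>O(C)c1nc2nc([C@@H](O)[C@H](O)CO)c[n+:6]([CH2:2]C)c2c(n1C)=O.[Br-:1]`. N6-C2 forms. C2-Br1 breaks. The step is a halide displacement at carbon by the ring nitrogen of a pyridine-type heteroarene.

I read the drawing. N6 is a ring nitrogen of the substrate. C2 is the methylene carbon of the bromoethane, and it carries Br1. In the product N6 bears the ethyl group and a formal positive charge, and Br1 stands alone as bromide.

One saddle point belongs to this step, and I want its height. How high is it? Which kind of energy do I quote? From which zero do I count? I take these one at a time.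

The source of both geometries and energies is the neural network potential OrbMol v2. For all that comes, the scale is gas-phase electronic energy, from the separated molecules, if nothing else is said.

The calculation gives this step a barrier of 32.7 kcal/mol above the separated molecules, in electronic energy. That is my reference number. The path began from a single initial conformer.

Next comes the kind of energy. I leave bare electronic energy and go to free energy. One term needs settling here. Low modes after Grimme means this: each vibration's entropy lies between that of a harmonic oscillator and that of a free rotor, the softer the vibration the closer to the rotor, while zero-point energy and enthalpy stay harmonic. The same saddle point then carries a barrier of 45.8 kcal/mol above the separated molecules, in free energy (low modes treated after Grimme, 298 K, 1 atm). The barrier counted from the isolated molecules goes up by 13.1 kcal/mol when free energy is used instead of electronic energy.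

Now the zero. Two partners offer two places to count from: the molecules apart, or the two molecules gathered as a pair. I take the pair and return to electronic energy. There I get a barrier of 37.4 kcal/mol above the complex of both partners, in electronic energy. Counting from the two partners' complex instead of the isolated molecules adds 4.7 kcal/mol to the electronic barrier.

I turn to free energy on that same zero. Here the calculation gives a barrier of 39.0 kcal/mol above the partners' complex, in free energy. The potential aims to copy ωB97M-V in def2-TZVPD.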